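The question: in the reaction `CC(C)C[C:5]1=[CH:7][C@H:6](C)[N:9]=[N:4][CH2:3]1>>CC(C)C[C:5](/[CH:7]=[CH:6]/C)=[CH2:3].[N:9]#[N:4]`, which bonds change, what does each reacting atom bear, and what barrier does the calculation give? Two bonds have to be broken, C6-N9 and C3-N4, and the other changes lie in bonds already present: C6-C7 rises to a double bond, C5-C3 rises to a double bond, C7-C5 drops to a single bond and N4-N9 rises to a triple bond. As drawn, from left to right, this step is a retro-Diels-Alder loss of dinitrogen from a 3,6-dihydropyridazine to a diene. The reactant is a six-membered ring of four carbons and two nitrogens, with C3, N4, N9, C6, C7 and C5 in that sequence round the ring. C3 is a methylene carbon bonded to N4 and C5. C5 bears no hydrogen; it carries the isobutyl group, which joins the ring through its own methylene carbon. C7, the partner of C5 in the ring's carbon-carbon double bond, bears one hydrogen. C6 is the one stereocentre of the ring: it bears a methyl group and one hydrogen, and it is bonded to N9 and C7. N4 and N9 bear no substituent and share the ring's second double bond. Two molecules come out of the step. One is dinitrogen, with N4 and N9 joined by the new triple bond. The other is an open-chain diene: C3 is now a terminal methylene, C5 keeps the isobutyl group, and C6 is an alkene carbon bearing its methyl group and hydrogen, no longer a stereocentre, with the C6-C7 double bond drawn trans. Electronic energies in the gas phase, barriers from the reactant at its lowest located minimum; both levels on geometries from B3LYP-D3(BJ)/def2-SVP. The barrier of this step: 9.7 kcal/mol at B3LYP-D3(BJ)/def2-SVP; 8.6 kcal/mol at B3LYP-D3(BJ)/def2-TZVP; the move, -1.1 kcal/mol. The 326 steps of its class computed alike show -1.7 kcal/mol in the median for that change, eight of ten between -2.0 kcal/mol and -1.2 kcal/mol: this step lies over the upper end of that span. The barrier at B3LYP-D3(BJ)/def2-SVP with the class's median added came within 0.5 kcal/mol of the barrier at B3LYP-D3(BJ)/def2-TZVP in eight of ten or more of these steps: allow for as much on a next step of the class. On this step itself 9.7 kcal/mol with the median added gives 8.0 kcal/mol, 0.6 kcal/mol from the 8.6 kcal/mol at B3LYP-D3(BJ)/def2-TZVP: outside that allowance.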